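What do the drawn structures show? The hydrogen member is `C[CH:5]1[NH:2][C:3](=O)[CH2:7]1`, the amino member `C[C:5]1(N)[NH:2][C:3](=O)[CH2:7]1`. Each is a ring of four atoms, and each opens as in `C[CH:5]1[NH:2][C:3](=O)[CH2:7]1>>[H]/[N:2]=[CH:5]/C.O=[C:3]=[CH2:7]`. C5-C7 breaks and N2-C3 breaks. C5 carries a methyl group in both members. Its remaining place holds a hydrogen in one and an amino group in the other. The changed group stands on an atom that gives up one ring bond.

What would one say from the structures alone? The forecaster reasoned that positive charge should build up on C5 as the ring opens. It reasoned that the lone pair of the amino group could feed that charge at the transition state. The forecaster thought the amidine product would be stabilized too, and that part of this would already be felt at the transition state. In the reactant the amino group was expected to bring no such help. The forecaster concluded that the amino member should open over the lower barrier, with a definite figure for the gap.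

An energy is needed now, and its terms have to be known beforehand: the level is ωB97M-V/def2-TZVP//B3LYP-D3(BJ)/def2-SVP in the gas phase and the energies are given in electronic energy, unless something else is named; a barrier is counted from the minimum at the reactant end of the path. On the two barriers, the blind forecast that the amino member would have the lower barrier holds: the barrier in electronic energy above the minimum at the reactant end of the path at ωB97M-V/def2-TZVP//B3LYP-D3(BJ)/def2-SVP in the gas phase for the amino member, 46.0 kcal/mol, is lower than that for the hydrogen member, 69.1 kcal/mol. For the difference the calculation gives that the barrier in electronic energy above the minimum at the reactant end of the path at ωB97M-V/def2-TZVP//B3LYP-D3(BJ)/def2-SVP in the gas phase of the amino member lies 23.1 kcal/mol below that of the hydrogen member. On the size of the gap, the blind forecast of 8.0 kcal/mol for the gap by which the amino member would lie below the other, both barriers taken in electronic energy above the minimum at the reactant end of the path at ωB97M-V/def2-TZVP//B3LYP-D3(BJ)/def2-SVP in the gas phase, came out 15.1 kcal/mol too small.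

What has to be known next is where each step ends. The calculation gives that the reaction energy in electronic energy between the minima at the two ends of the path at ωB97M-V/def2-TZVP//B3LYP-D3(BJ)/def2-SVP in the gas phase for the amino member, 21.2 kcal/mol, is lower than that for the hydrogen member, 31.4 kcal/mol.

Then the transition states, bond by bond. Any statement on how far a bond has come rests on a definition: the bond orders are of Wiberg's kind, in the IAO basis, at B3LYP-D3(BJ)/def2-SVP. The changed group stands on C5. The bond to ask about at that atom is C5-C7. By the calculation, the two members are about the same in the C5-C7 distance and the share of its change in bond order that C5-C7 has made, all at the transition state. That leaves the other breaking bond, N2-C3. The calculation finds that N2-C3 at the transition state of the amino member, 1.51 Å, is shorter than that bond at the transition state of the hydrogen member, 1.70 Å. In bond order, it finds that the share of its change in bond order that N2-C3 has made at the transition state of the amino member, 29%, is smaller than that at the transition state of the hydrogen member, 51%. Which bond is further along inside each member? The calculation has it that at the transition state of the hydrogen member, N2-C3 is less advanced than C5-C7, and that at the transition state of the amino member, C5-C7 is further along than N2-C3.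

Does the N2-C3 distance at the transition state go along with the barrier in this pair?

In this pair the lower barrier in electronic energy above the minimum at the reactant end of the path at ωB97M-V/def2-TZVP//B3LYP-D3(BJ)/def2-SVP in the gas phase goes with the shorter N2-C3 distance at the transition state.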